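`CC(C)(C)O[C:8]1=[CH:3][C@H:2](C)[N:6]=[N:4][CH2:9]1>>CC(C)(C)O[C:8](/[CH:3]=[CH:2]\C)=[CH2:9].[N:4]#[N:6]`

`C[C@@H:2]1[CH:3]=[C:8](C(=O)C(F)(F)F)[CH2:9][N:4]=[N:6]1>>C/[CH:2]=[CH:3]\[C:8](C(=O)C(F)(F)F)=[CH2:9].[N:4]#[N:6]`

The two reactions drawn here belong to one class: read from left to right, each is a retro-Diels-Alder loss of dinitrogen from a 3,6-dihydropyridazine to a diene.

What stays the same in both reactions is the core: a six-membered ring with two neighbouring nitrogens joined by a double bond, one carbon-carbon double bond, and a methyl group. Going round the ring, C2 carries the methyl group and is bonded to N6, N6 is double-bonded to N4, N4 is bonded to the methylene carbon C9, C9 is bonded to C8, C8 is double-bonded to C3, and C3 is bonded to C2. The bond changes are the same in the tert-butoxy member and the trifluoroacetyl member. C2-N6 breaks and C9-N4 breaks, and no new bond joins atoms that were apart. In the same step C3-C8 drops to a single bond, while C2-C3 and C8-C9 each rise to a double bond. N4-N6 becomes the triple bond of dinitrogen. The one change is the group on C8: the tert-butoxy member has an oxygen there bearing a tert-butyl group, and the trifluoroacetyl member has a carbonyl carbon bearing a trifluoromethyl group. C8 keeps all its neighbours and stands next to C9, which loses its bond to N4. The products are dinitrogen and an open-chain diene, with C9 as a methylene end, the varied group still on C8 and the methyl group still on C2.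

Both members' barriers are counted from the reactant at its lowest located minimum; gaps of 1.0 kcal/mol or less are left uncalled; the barriers are given in electronic energy, all of them at B3LYP-D3(BJ)/def2-SVP; both media use one set of geometries, optimised in the gas phase.

For the tert-butoxy member the barrier in the gas phase is 13.6 kcal/mol, for the trifluoroacetyl member it is 12.0 kcal/mol; the trifluoroacetyl member's is the lower by 1.6 kcal/mol.

In a conductor-like polarizable continuum model of acetonitrile the calculation gives 15.5 kcal/mol for the tert-butoxy member and 14.0 kcal/mol for the trifluoroacetyl member; the trifluoroacetyl member's is the lower by 1.5 kcal/mol.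

Set against the gas phase, the conductor-like model of acetonitrile moves the tert-butoxy member's barrier by +1.9 kcal/mol and the trifluoroacetyl member's by +2.0 kcal/mol; with its sign, as the trifluoroacetyl member's barrier less the tert-butoxy member's, the gap reads -1.6 kcal/mol and then -1.5 kcal/mol: a move of 0.1 kcal/mol.

Taking the counted pairs of the class together, 315 pairs of 253 reactions, a gap moves by 0.4 kcal/mol in the median where a barrier moves by 1.9 kcal/mol (sizes alone), and by 0.8 kcal/mol or less in eight pairs of ten; of the 144 pairs whose gap is called in the gas phase, the order in the conductor-like model of acetonitrile is the same in 124, the reverse in 1 and too close to call in 19; this pair is one of those counted.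

When a further pair of the class is taken up, carry the gap over from the gas phase to the conductor-like model of acetonitrile unchanged and allow 0.8 kcal/mol, which covers eight cases of ten; a single barrier is another matter: its median move, 1.9 kcal/mol, is at least twice the gap's, 0.4 kcal/mol; the 0.8 kcal/mol comes from the spread of the gaps' moves and says nothing of the error of the continuum model.

This pair's gap moves by 0.1 kcal/mol, within the allowance of 0.8 kcal/mol; the order of the two holds, with the trifluoroacetyl member the lower in the gas phase as in the conductor-like model of acetonitrile.

How often such an estimate holds was counted on some computed cases of the class; for further cases it may hold less often.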